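What sits on the reacting atoms? The step as drawn is `c1(c(c(n(C)n1C)=O)-c1ccc(cc1)F)-c1nc(N([C:4]([O:3][C:9](C)([CH3:7])C)=[O:2])[C@@H](C)C(O)(C)C)ncc1>>c1(ccnc(n1)N([C@H](C(C)(C)O)C)[C:4](=[O:3])[OH:2])-c1c(-c2ccc(F)cc2)c(n(n1C)C)=O.C[C:9](C)=[CH2:7]`. C4 is the carbonyl carbon of the carbamate: it carries O2 as its double-bonded oxygen, O3 as its single-bonded oxygen, and a nitrogen that bears a pyrimidine ring and a branched side chain. O3 is bonded to C9, a tertiary carbon with two methyl groups and the methyl carbon C7, and C7 carries H7. What must change? O2-H7 forms, while O3-C9 and C7-H7 break. In the products C4-O2 drops to a single bond, C4-O3 becomes double and C9-C7 becomes double. The reaction is a loss of isobutene from a tert-butyl carbamate.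

What would one forecast from the structures alone? The forecaster pictured an ion-pair-like arrangement at the transition state, with cationic character on C9 and anionic character on the carboxyl fragment. It reasoned that in the gas phase nothing would support that charge separation. The forecaster argued that the electron-poor pyrimidine ring would compete with the carbonyl group for the nitrogen lone pair. That should make the departing carbamate a better leaving group and lower the barrier slightly. The free energy barrier should fall slightly below the electronic value, since the transition state should gain a little entropy and the zero-point energy should drop with the lost carbon-hydrogen stretch. The forecaster expected H7 to be nearly shared between C7 and O2, with the proton transfer slightly late.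

What has to be known first is how far apart these atoms stand. The saddle point shows lengths of 1.42 Å for O2-H7 and 2.23 Å for O3-C9 and 1.24 Å for C7-H7. What are these lengths to be set against? Beside them stand O3-C9 measuring 1.47 Å at the reactant end and C7-H7 measuring 1.09 Å at the reactant end, and then O2-H7 measuring 0.98 Å at the path's end. On the oxygen side of H7, the blind guess of 1.30 Å for O2-H7 at the transition state proved 0.12 Å too short. The guess of 1.33 Å for C7-H7 lay 0.09 Å too long.

Lengths of unlike bonds still need a common measure. GFN2-xTB yielded the Wiberg bond orders. For the three bonds that form or break, the saddle point has O2-H7 with a bond order of 0.27 at the transition state, C7-H7 with a bond order of 0.55 and O3-C9 with a bond order of 0.18. At C4 and C9 the saddle point also has C4-O2 with a bond order of 1.32, C4-O3 with a bond order of 1.46 and C9-C7 with a bond order of 1.37.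

How much does such a structure cost? A neural network potential named OrbMol v2 yielded the energies and coordinates. The potential imitates ωB97M-V in def2-TZVPD. A small network taught on like steps at the potential's target DFT level adjusted the electronic energies and left the geometries unchanged. Barriers count from the minimum at the start of the path, as gas-phase free energy (298 K and 1 atm, low modes treated after Grimme). The calculation returns a barrier that comes to 35.1 kcal/mol. The blind forecast of 34.0 kcal/mol for the barrier was 1.1 kcal/mol too low. And where do the products lie? The step comes to a 9.0 kcal/mol reaction energy, from the first minimum to the last, the products staying together as one complex. The barrier rests on a single initial conformer. A hydrogen bond that is not drawn joins a hydroxyl hydrogen to O2 at all three points. The correction enters the electronic energy only, and the thermal terms are the potential's own.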